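Bonds to track in `CC(C)/[CH:5]=[S+:8]/[O-:9].C1CC([CH:1]=[CH2:2])C1>>CC(C)[C@@H:5]1[S:8][O:9][C@H:1](C2CCC2)[CH2:2]1`: C5-C2 forms, O9-C1 forms, C5-S8 drops to a single bond, C2-C1 drops to a single bond. Nothing here breaks outright, so every atom keeps its old neighbours in the product.

Take the sulfur reactant, `CC(C)/[CH:5]=[S+:8]/[O-:9]`, atom by atom. C5 carries an isopropyl group and one hydrogen and is double bonded to S8. S8 bears a formal plus charge, and O9, bonded to S8, bears a formal minus charge. That gives a chain of three heavy atoms, C5, S8, O9, whose two ends are the atoms that take up new bonds. The alkene `[CH2:2]=[CH:1]C1CCC1` brings two atoms: C1 carries the cyclobutane ring and one hydrogen, and C2 is the methylene end. The four-membered ring holds none of these bonds and comes through unchanged as drawn.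

Three atoms and two atoms make a ring of five in the product `CC(C)[C@H:5]1[CH2:2][C@@H:1](C2CCC2)[O:9][S:8]1`: walking round it gives C5, S8, O9, C1, C2 and back to C5. The orientation is fixed by the drawing: O9 ends up on C1, the carbon with the cyclobutane ring, and C5, with its isopropyl group, ends up on the methylene carbon C2. The formal charges on S8 and O9 are gone in the product, and S8 has two single bonds, one to C5 and one to O9. S8-O9 is drawn as a single bond on both sides of the arrow, so the drawing shows no change there. The product has a defined configuration at C5 and at C1.

C5-C2 and O9-C1 both form in the same step. At its saddle point the reacting atoms C5, S8, O9, C1 and C2 form a ring of five atoms, and the shape is endo.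

Each number in a solvent rests on single points at the gas-phase geometries, in electronic energy at B3LYP-D3(BJ)/def2-SVP, and is set against the gas phase; the barrier is counted from the complex of the two partners; up to 0.5 kcal/mol counts as about the same. For the step through this saddle point the calculation gives a barrier of 13.5 kcal/mol in the gas phase. Acetonitrile raises the barrier by 0.5 kcal/mol in the conductor-like model and raises it by 0.2 kcal/mol in SMD: both count as about the same as in the gas phase. Toluene raises the barrier by 0.3 kcal/mol in the conductor-like model and raises it by 0.1 kcal/mol in SMD: both count as about the same as in the gas phase. In the conductor-like model the barrier comes out about the same in acetonitrile and in toluene: 0.2 kcal/mol apart. The charges are IAO charges. The labelled atoms are C5, S8 and O9 of `CC(C)/[CH:5]=[S+:8]/[O-:9]` and C1 and C2 of `[CH2:2]=[CH:1]C1CCC1`: at them C5-C2 and O9-C1 form, C5-S8 drops to a single bond and C2-C1 drops to a single bond. At the transition state the labelled atoms bear 0.46 e less charge, signs aside, than at the reactant end of the path. Take 100 steps computed alike whose labelled atoms bear over 0.10 e less charge, signs aside, at the transition state: acetonitrile in the conductor-like model lowers the barrier in 31 of them, leaves it about the same in 35 and raises it in 34; this step is among the 35 with about the same barrier; in SMD acetonitrile leaves this step's barrier about the same. A basis as small as def2-SVP describes oxidised sulfur poorly. With the geometries unchanged, a better level, ωB97M-V/def2-TZVP, gives this step a gas-phase barrier of 21.0 kcal/mol.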